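`CC(C)(C)/[N:2]=[CH:9]/[CH:6]=[N+:5]=[N-:8]`

A tert-butyl group sits on the imine nitrogen N2, while C9 and C6 each carry one hydrogen, in the step `CC(C)(C)/[N:2]=[CH:9]/[CH:6]=[N+:5]=[N-:8]>>CC(C)(C)[n:2]1[cH:9][cH:6][n:5][n:8]1`. As drawn, from left to right, this step is a ring closure of an alpha-diazoimine to a 1,2,3-triazole. The reactant is an open chain: N2 is doubly bonded to C9, C9 is singly bonded to C6, and C6 bears the diazo unit, in which N5 has a formal positive charge and the terminal N8 a formal negative charge. The product is a five-membered ring of three nitrogens and two carbons, with no formal charge on any atom. The one new bond is N2-N8, which joins the imine nitrogen to the terminal diazo nitrogen and closes the ring. The drawing shows no bond that is lost. With the ring written in localised bonds, N2-C9 and C6-N5 each drop to a single bond and C9-C6 rises to a double bond. In the product, N2 is bonded to the tert-butyl group, C9 and N8. All energies are electronic energies in the gas phase; the two levels differ in how the energy is computed, not in the structures: the geometries are those of B3LYP-D3(BJ)/def2-SVP; a reaction energy is the difference between the reactant and the product, each at its lowest located minimum. From M06-2X/def2-TZVP to ωB97M-V/def2-TZVP this step's reaction energy goes from -26.2 kcal/mol to -28.1 kcal/mol; that is a shift of -1.9 kcal/mol. Among the 92 steps counted for this class, the shift has its median at -2.4 kcal/mol; -2.9 kcal/mol to -1.8 kcal/mol holds eight of ten; among those counted, this step lies inside that span. For a further step of this class, its reaction energy at M06-2X/def2-TZVP less 2.4 kcal/mol stands for the one at ωB97M-V/def2-TZVP, usually to within 0.6 kcal/mol, that span's farthest reach from its median; that margin is on the change of level alone. Applied to this step, the rule turns -26.2 kcal/mol into -28.6 kcal/mol (less 2.4 kcal/mol), where ωB97M-V/def2-TZVP gives -28.1 kcal/mol; the two values lie 0.5 kcal/mol apart, inside the margin.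

How often such an estimate holds was counted on some computed cases of the class; for further cases it may hold less often.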